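`O=[N+]([O-])[C:1](/[CH:4]=[CH:9]\[CH:5]=[CH2:2])=[C:3]=[O:8]`

A nitro group sits on C1 in the reaction as drawn, and C1 is the inner carbon of the ketene unit: `O=[N+]([O-])[C:1](/[CH:4]=[CH:9]\[CH:5]=[CH2:2])=[C:3]=[O:8]>>O=[N+]([O-])[C:1]1=[CH:4][CH:9]=[CH:5][CH2:2][C:3]1=[O:8]`. The step drawn here, read from left to right, is a six-electron ring closure of a dienylketene to a cyclohexa-2,4-dienone. The ketene unit runs C1, C3, O8, with C1 doubly bonded to C3 and C3 doubly bonded to O8. C3 bears nothing beyond C1 and O8. Besides C3, C1 is bonded to the nitrogen of the nitro group and to C4, where the dienyl chain starts. That chain runs C4, C9, C5, C2. C4-C9 is a double bond drawn cis, with C1 and C5 on the same side of it; C9-C5 is a single bond; C5-C2 is a double bond that ends in a methylene carbon, C2. C4, C9 and C5 each bear one hydrogen and no other group. The nitro group is therefore the one substituent on the carbon skeleton. C2 and C3 are the two ends of the open chain of six carbons C2, C5, C9, C4, C1, C3. C3-C2 forms in this step; no bond breaks, and no hydrogen changes its carbon. C3-C1, C4-C9 and C5-C2 each drop to a single bond, while C1-C4 and C9-C5 each rise to a double bond. The product, `[O:8]=[C:3]1[CH2:2][CH:5]=[CH:9][CH:4]=[C:1]1[N+](=O)[O-]`, has a new six-membered carbon ring closed by C3-C2, in which C3 is a carbonyl carbon, C2 is a ring methylene, and C1 keeps the nitro group on its new double bond to C4. On geometries from B3LYP-D3(BJ)/def2-SVP throughout: electronic energies in the gas phase, with barriers from the reactant at its lowest located minimum. From B3LYP/def2-SVP to B3LYP-D3(BJ)/def2-SVP this step's barrier goes from 10.7 kcal/mol to 8.9 kcal/mol: by -1.8 kcal/mol. Among the 63 steps of its class computed alike the median move is -1.8 kcal/mol; between -3.5 kcal/mol and -1.3 kcal/mol lie eight of ten: this step lies inside that span. In eight of ten or more of these steps the class's median, added to the barrier at B3LYP/def2-SVP, gave the barrier at B3LYP-D3(BJ)/def2-SVP to within 1.7 kcal/mol: on a next step of the class computed alike allow for that much. Held against this step: the sum, 8.9 kcal/mol, lies 0.0 kcal/mol from the barrier at B3LYP-D3(BJ)/def2-SVP, 8.9 kcal/mol: inside the allowance.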